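Start with what stands on the reacting atoms in the step as drawn: `FC(F)(F)[C:2]([CH:5]=[CH2:6])=[CH2:1].O=C1OCC[C:8]1=[CH2:7]>>O=C1OCC[C@@:8]12[CH2:6][CH:5]=[C:2](C(F)(F)F)[CH2:1][CH2:7]2`. A trifluoromethyl group stands on C2, beside the methylene end C1, and C5 and C6 carry hydrogen alone. In the other molecule C7 is a methylene end. C8 belongs to a five-membered ring and is bonded to that ring's carbonyl carbon.

What must change? Two bonds form, C6-C8 and C1-C7, and a new six-membered ring closes. C5-C2 rises to a double bond, while C6-C5, C2-C1 and C8-C7 each drop to a single bond. C8 belongs to both rings of the product, as a spiro carbon.

The step drawn here, read from left to right, is a Diels-Alder reaction.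

How much could be judged from the drawing alone? The forecaster reasoned that the carbonyl group would make the dienophile electron-poor. It argued that the trifluoromethyl group would draw electron density from the diene and work against that pairing. The spiro carbon forming at C8 should push the barrier up as well. For the energy of the whole step, the forecaster reasoned that trading two pi bonds for two new single bonds would release energy, and it expected the lost conjugation at the carbonyl group to trim that gain.

Before any number can mean anything, its terms have to be fixed: unless something else is named, an energy here is an electronic energy at ωB97M-V/def2-TZVP on geometries from B3LYP-D3(BJ)/def2-SVP in the gas phase, and a barrier is counted from the separated molecules.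

So how high is the climb? The calculation arrives at a 17.0 kcal/mol barrier in electronic energy above the separated molecules at ωB97M-V/def2-TZVP//B3LYP-D3(BJ)/def2-SVP in the gas phase.

The blind forecast of 21.0 kcal/mol for the barrier in electronic energy above the separated molecules at ωB97M-V/def2-TZVP//B3LYP-D3(BJ)/def2-SVP in the gas phase lies 4.0 kcal/mol over the calculated value.

Does that figure stand apart from the choice of level? Here the same structures can be asked again. On the geometries optimised at B3LYP-D3(BJ)/def2-SVP, the saddle point's and those of the minima on both sides, the barrier in electronic energy above the separated molecules in the gas phase comes to 9.5 kcal/mol at B3LYP-D3(BJ)/def2-SVP, 14.7 kcal/mol at M06-2X/6-311+G(d,p), 16.5 kcal/mol at M06-2X/def2-TZVP, 8.0 kcal/mol at PBE0-D3(BJ)/def2-SVP and 17.0 kcal/mol at ωB97M-V/def2-TZVP.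

What does each of the others come to beside the level of the geometries? Set against B3LYP-D3(BJ)/def2-SVP, M06-2X/6-311+G(d,p)//B3LYP-D3(BJ)/def2-SVP raises the barrier, counted from the separated molecules, by 5.2 kcal/mol, both in electronic energy in the gas phase. Next, set against B3LYP-D3(BJ)/def2-SVP, M06-2X/def2-TZVP//B3LYP-D3(BJ)/def2-SVP raises the barrier, counted from the separated molecules, by 7.0 kcal/mol, both in electronic energy in the gas phase. And for the remaining one, set against B3LYP-D3(BJ)/def2-SVP, PBE0-D3(BJ)/def2-SVP//B3LYP-D3(BJ)/def2-SVP lowers the barrier, counted from the separated molecules, by 1.5 kcal/mol, both in electronic energy in the gas phase.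

One question is left: where does the step lead? The path ends with a -41.1 kcal/mol reaction energy in electronic energy between the minima at the two ends of the path at ωB97M-V/def2-TZVP//B3LYP-D3(BJ)/def2-SVP in the gas phase. The step also has a -51.3 kcal/mol reaction energy in electronic energy between the separate, relaxed molecules of the two sides at ωB97M-V/def2-TZVP//B3LYP-D3(BJ)/def2-SVP in the gas phase.

The blind forecast of -40.0 kcal/mol for the reaction energy in electronic energy between the separate, relaxed molecules of the two sides at ωB97M-V/def2-TZVP//B3LYP-D3(BJ)/def2-SVP in the gas phase lies 11.3 kcal/mol over the calculated value. The path computed for this step runs through the endo saddle point, though the exo one is lower in energy.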